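Reading the drawing, `c1ccc([C:4]2=[N:7][C@@H:2](c3ccco3)[CH2:6]2)cc1>>c1ccc([C:4](/[N:7]=[CH:2]/c2ccco2)=[CH2:6])cc1`, groups come up front: C4 carries a phenyl group, C2 carries a furan ring joined through the carbon next to the furan oxygen, and C6 is a bare methylene with two hydrogens. N7 has no substituent at all, its only neighbours being C4 and C2. C2 also bears one hydrogen, and it is the stereocentre of the reactant.

The left side is a four-membered ring of three carbons and one nitrogen, with one double bond in it, the one joining C4 and N7. The right side has lost that ring: an open chain runs C6, C4, N7, C2, with double, single and double bonds in turn. Checking the connections, C6 is still bonded to C4, and N7 is still bonded to C4 and C2. One link is gone and no new link appears between atoms that were apart: C6-C2 breaks. The rest is bookkeeping along the chain. C6-C4 rises to a double bond, N7-C2 rises to a double bond, and C4-N7 drops to a single bond.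

No hydrogen changes its carbon: C2 keeps its one, C6 keeps its two. One molecule goes in, one isomer comes out, and no partner is involved. C6 ends as a terminal methylene on C4, beside the phenyl group. C2 ends as a carbon double-bonded to N7, with the furan ring and its hydrogen, so the stereocentre is gone. The product is drawn with C4 and the furan ring trans across N7-C2. So the question for this step is how high the climb to opening the ring is.

No structure was relaxed in a solvent: each number there rests on single points at the gas-phase geometries and is set against the gas phase; energies are electronic, at B3LYP-D3(BJ)/def2-SVP, the barrier counted from the minimum at the reactant end of the path; 0.5 kcal/mol or less counts as about the same.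

For this ring opening the calculation finds a barrier of 25.9 kcal/mol in the gas phase.

Acetonitrile raises the barrier by 0.3 kcal/mol in the conductor-like model and raises it by 1.2 kcal/mol in SMD: the first counts as about the same as in the gas phase.

Toluene raises the barrier by 0.1 kcal/mol in the conductor-like model and raises it by 0.9 kcal/mol in SMD: the first counts as about the same as in the gas phase.

In the conductor-like model the barrier comes out about the same in acetonitrile and in toluene: 0.2 kcal/mol apart.

By charge is meant the IAO charge.

The labelled atoms are the ring atoms as drawn, C2 with the furan ring, C4 with the phenyl group, C6 the methylene and N7 the nitrogen: C6-C2 breaks, C6-C4 and N7-C2 each rise to a double bond, and C4-N7 drops to a single bond.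

Signs aside, the labelled atoms bear about as much charge at the transition state as at the reactant end of the path.

In every 100 steps computed alike whose labelled atoms bear about as much charge, signs aside, at the transition state, acetonitrile in the conductor-like model lowers the barrier in 46, raises it in 18 and leaves it about the same in 36: this step belongs to the 36 with about the same barrier; in SMD acetonitrile raises this step's barrier.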